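Start with the groups on the atoms in `C[Si](C)(C)/[CH:6]=[CH:3]/[CH2:1][B:2](Cl)Cl>>C[Si](C)(C)[C@H:6]([CH:3]=[CH2:1])[B:2](Cl)Cl`. C6 carries a trimethylsilyl group and one hydrogen, and a double bond joins it to C3, which has one hydrogen of its own. That double bond is (E): the trimethylsilyl group on C6 and the methylene carbon C1 stand on opposite sides of it. C1 has two hydrogens and links C3 to boron. B2 carries two chlorine atoms, with C1 as its third substituent. So the reactant is a neutral, open-chain dichloroborane: a chain of three carbons, silicon on one end, boron on the other. Note to self, here is what happens at those atoms: boron moves from one end of the chain to the other, as B2-C6 forms and B2-C1 breaks. C1-C3 rises to a double bond and C3-C6 drops to a single bond. New in the product: C6 bears boron, silicon, hydrogen and C3, four different groups, and is a stereocentre as drawn, while C1 is now the terminal carbon of a vinyl group.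
This reaction's class has a card (the numbers of one class's reactions, counted together), which rests on 32 reactions of our own computing; each is, as drawn, a 1,3-borotropic shift of an allylboron compound; all of them start from an allyldichloroborane with an (E) group on the far end carbon of the allyl part. Energies are electronic energies at ωB97M-V/def2-TZVP//B3LYP-D3(BJ)/def2-SVP in the gas phase; a barrier counts from the minimum at the reactant end of the path. From 21.0 kcal/mol to 25.6 kcal/mol run the middle eight tenths of the card's barriers; the median of all is 22.5 kcal/mol. The card's test on itself: each member is left out in turn and given the median of the others; the mean absolute error is 1.3 kcal/mol, and 84% of the estimates lie within two kcal/mol. The other members' median gives this reaction 22.5 kcal/mol. Computed for this reaction itself, the barrier is 19.0 kcal/mol. Among the card's barriers this one lies under the lower end of the span that holds eight of ten. The estimate missed by 3.5 kcal/mol, too high; that is larger than the card's mean error of 1.3 kcal/mol. At the saddle point, for B2-C6 eight of ten of the card's reactions have 1.73 Å to 1.77 Å, the card estimates 1.75 Å, and the calculation gives 1.77 Å; for B2-C1 eight of ten of the card's reactions have 1.85 Å to 1.92 Å, the card estimates 1.89 Å, and the calculation gives 1.84 Å.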